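`O=[C:8]=[C:6](F)F.CC[C:1]#[C:5]C[Si](C)(C)C`

Two fluorines stand on C6 of the ketene `O=[C:8]=[C:6](F)F`, and its neighbour C8 carries a doubly bonded oxygen. In the alkyne `CC[C:1]#[C:5]C[Si](C)(C)C`, neither end of the triple bond bears a hydrogen: C1 carries an ethyl group, and C5 carries a methylene carbon, which in turn bears a trimethylsilyl group, placing silicon two bonds away from C5. The product drawn on the other side is `CC[C:1]1=[C:5](C[Si](C)(C)C)[C:8](=O)[C:6]1(F)F`. As drawn, from left to right, this step is a [2+2] cycloaddition of a ketene with an alkyne to a cyclobutenone. The two alkyne ends differ, and so do the two ketene carbons, so two pairings can be drawn. The one drawn here joins C6, with its fluorines, to C1, the ethyl-bearing end, and C8 to C5, the end with the trimethylsilylmethyl group: C6-C1 and C8-C5 are the new bonds. These close a four-membered ring of C1, C5, C8 and C6. No bond is gone outright. C6-C8 drops to a single bond, and C1-C5, a triple bond in the alkyne, stands as a double bond in the ring. The geometries come from B3LYP-D3(BJ)/def2-SVP and stay the same at both levels; each reaction energy is taken between the separate, relaxed molecules of the two sides; electronic energies in the gas phase are used throughout. This step's reaction energy is -72.2 kcal/mol at M06-2X/def2-TZVP and -76.8 kcal/mol at ωB97M-V/def2-TZVP: the reaction energy shifts by -4.6 kcal/mol. Over 108 counted steps of this class, the shift has its median at -3.8 kcal/mol; -4.7 kcal/mol to -2.8 kcal/mol holds eight of ten; this step is not among those counted; it lies inside that span. With a further step of this class in hand, the reaction energy at ωB97M-V/def2-TZVP is estimated as the one at M06-2X/def2-TZVP less 3.8 kcal/mol, give or take 1.0 kcal/mol, that span's farthest reach from its median; the margin tells how well the one level can stand in for the other in this class, not how accurate either is. For this step the rule yields -72.2 kcal/mol less 3.8 kcal/mol, that is -76.0 kcal/mol; at ωB97M-V/def2-TZVP the calculation gives -76.8 kcal/mol, 0.8 kcal/mol away, inside the margin; without the median shift the two values lie 4.6 kcal/mol apart.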